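Bonds to make and break in `[H]/[N:8]=[C:4](/C)[CH2:7][CH:3](O)[NH2:5]>>[H]/[N:5]=[CH:3]/O.C[C:4]([NH2:8])=[CH2:7]`: N8-H5 forms, N5-H5 and C3-C7 break. The bonds that change in this step: a hydrogen-nitrogen bond forms, a carbon-carbon bond breaks, a hydrogen-nitrogen bond breaks, a carbon-carbon single bond becomes a double bond, a carbon-nitrogen single bond becomes a double bond and a carbon-nitrogen double bond becomes a single bond; the members of its class, steps that start from one molecule, drawn from a public data set and recomputed here, share this pattern. Membership goes by the changing bonds and by which of them share an atom, not by what else the molecule bears; the largest member has 10 non-hydrogen atoms.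

The reactant `[H]/[N:8]=[C:4](/C)[CH2:7][CH:3]([NH2:5])O` is one open chain of seven non-hydrogen atoms, with no ring and no formal charge. C3 is a saturated carbon: besides C7 it carries a hydroxyl group, the amino nitrogen N5 and one hydrogen. N5 bears two hydrogens, and H5 is one of them. C7 is a methylene group between C3 and C4. C4 is the imine carbon, with a methyl group on it and a double bond to N8, and N8 carries one hydrogen of its own. H5 passes from N5 to N8, and the loss of C3-C7 splits the chain into two molecules. At the saddle point the reacting atoms H5, N5, C3, C7, C4 and N8 form a ring of six atoms. C3-N5 rises to a double bond, C7-C4 rises to a double bond, and C4-N8 drops to a single bond. One product is `[H]/[N:5]=[CH:3]/O`, where N5 keeps one hydrogen and C3 bears the hydroxyl group and a hydrogen. The other is `[CH2:7]=[C:4](C)[NH2:8]`, where C7 is a terminal methylene and N8 is an amino group on C4.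

Barriers from the minimum at the reactant end of the path, in electronic energy, in the gas phase, on geometries optimised at B3LYP-D3(BJ)/def2-SVP. At B3LYP/def2-SVP this step's barrier is 40.0 kcal/mol, at B3LYP-D3(BJ)/def2-SVP 38.6 kcal/mol: a move by -1.4 kcal/mol. The class's own record, 46 steps computed alike: a median move of -0.7 kcal/mol, eight of ten from -1.4 kcal/mol to -0.2 kcal/mol: this step lies at the lower edge of that span. The barrier at B3LYP-D3(BJ)/def2-SVP of a next step computed alike is estimated by its barrier at B3LYP/def2-SVP with the class's median added, give or take 0.7 kcal/mol: in the class itself that held for eight of ten or more of the steps. Two distances for this step: 1.4 kcal/mol between its barriers at B3LYP/def2-SVP and at B3LYP-D3(BJ)/def2-SVP as they stand, 0.7 kcal/mol once the median is added (39.3 kcal/mol): the latter is within the allowance. The 46 steps counted include this step.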